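`C[C:3](=[CH2:1])[C:5](F)=[CH2:8].C[CH:6]=[O:7]>>C[C:3]1=[C:5](F)[CH2:8][O:7][C@H:6](C)[CH2:1]1`

`C[C:3](=[CH2:1])[C:5](F)=[CH2:8].COC(=O)[CH:6]=[O:7]>>COC(=O)[C@@H:6]1[CH2:1][C:3](C)=[C:5](F)[CH2:8][O:7]1`

Each of the two reactions drawn here, read from left to right, is a hetero-Diels-Alder reaction of a diene with a heterodienophile.

The methyl member and the methoxycarbonyl member share one diene: the double bonds C1-C3 and C5-C8 are joined through C3-C5, C3 carries a methyl group, C5 carries fluorine, and C1 and C8 are the methylene ends. Both also share one reacting unit in the partner, the aldehyde double bond C6-O7, with one hydrogen on C6. In both reactions the bonds C1-C6 and C8-O7 form, and no bond breaks outright: C1-C3, C5-C8 and C6-O7 each drop to a single bond, while C3-C5 rises to a double bond. The one group that is changed is the remaining substituent on C6, which is itself a reacting atom, an end of the new bond C1-C6. In the methyl member this group is a methyl group and the partner is acetaldehyde; in the methoxycarbonyl member it is a methoxycarbonyl group, an ester joined through its carbonyl carbon, and the partner is methyl glyoxylate. Each product is a six-membered ring of C1, C3, C5, C8, O7 and C6, with its double bond at C3-C5 and the changed group on the ring carbon C6, next to O7.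

The energies at both levels rest on the geometries optimised at B3LYP-D3(BJ)/def2-SVP; no lower barrier is named where the two lie within 1.0 kcal/mol; the numbers compared are electronic energies in the gas phase; both members' barriers are counted from the separated molecules. The barriers at B3LYP/def2-SVP are 30.0 kcal/mol for the methyl member and 21.7 kcal/mol for the methoxycarbonyl member; between the two lies a gap of 8.3 kcal/mol, the methoxycarbonyl member being the lower. At B3LYP-D3(BJ)/def2-SVP the calculation gives 23.1 kcal/mol for the methyl member and 12.8 kcal/mol for the methoxycarbonyl member; the methoxycarbonyl member's is the lower by 10.3 kcal/mol. From B3LYP/def2-SVP to B3LYP-D3(BJ)/def2-SVP the methyl member's barrier moves by -6.9 kcal/mol and the methoxycarbonyl member's by -8.9 kcal/mol; the gap, the methoxycarbonyl member's barrier less the methyl member's, goes from -8.3 kcal/mol to -10.3 kcal/mol: a move of 2.0 kcal/mol. Among 509 counted pairs that 516 reactions of the class form, the same change of level moves a barrier by 7.2 kcal/mol in the median and a pair's gap by 0.3 kcal/mol, sizes without sign; eight of ten gaps move by 0.8 kcal/mol or less; where the gap is called at B3LYP/def2-SVP, in 349 pairs, the order holds at B3LYP-D3(BJ)/def2-SVP in 322, turns in 2 and is too close to call in 25; the count takes in this pair too. Should a further pair of this class come up, the gap at B3LYP-D3(BJ)/def2-SVP is estimated as the gap at B3LYP/def2-SVP, plus or minus 0.8 kcal/mol in eight cases of ten; a single barrier is another matter: its median move, 7.2 kcal/mol, is at least twice the gap's, 0.3 kcal/mol; how true either level is lies outside these numbers. This pair's gap moves by 2.0 kcal/mol, beyond the allowance of 0.8 kcal/mol; and the order stands: the lower barrier is the methoxycarbonyl member's at B3LYP/def2-SVP and at B3LYP-D3(BJ)/def2-SVP.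

How often such an estimate holds was counted on some computed cases of the class; for further cases it may hold less often.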